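Which bonds change in this step, and how does its barrier stand among those of its class? As drawn, `C[C:3](=[O:10])[C:9](c1cccnc1)=[C:6]=[O:1].C[C:5]#[CH:7]>>C[c:3]1[o:10][cH:7][c:5](C)[c:6](=[O:1])[c:9]1-c1cccnc1` places a methyl group and the ketone oxygen O10 on C3 and a pyridine ring on the neighbouring C9; C9 is also bound to the ketene carbon C6, which bears O1, and on the alkyne a methyl group sits on C5 and a hydrogen on C7. The step drawn here, read from left to right, is a [4+2] cycloaddition of an alpha-oxoketene with an alkyne to a 4H-pyran-4-one.

The first molecule is a ketene that carries an acetyl group and a pyridine ring on the same carbon, C9. The ring nitrogen lies two bonds from the carbon attached to C9, and none of the bonds of the pyridine ring changes. The second molecule is propyne. In the ketene, the four atoms O10, C3, C9 and C6 make up an unbroken chain, and the single bond C3-C9 links its two double bonds.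

Two bonds form. O10-C7 joins the ketone oxygen to the alkyne carbon that bears the hydrogen, and C6-C5 joins the ketene carbon to the alkyne carbon that bears the methyl group. Within the chain, O10-C3 drops to a single bond, C3-C9 rises to a double bond and C9-C6 drops to a single bond. C7-C5, a triple bond in the alkyne, becomes a double bond.

New in the product is a six-membered ring of five carbons and one oxygen. O10 now stands in the ring between C3 and C7, C3 and C5 each bear a methyl group, C7 bears its hydrogen, C9 bears the pyridine ring, and C6 bears O1 as the ring's ketone oxygen.

The geometries come from B3LYP-D3(BJ)/def2-SVP; the barriers, electronic energies in the gas phase, count from the separated molecules. Between M06-2X/def2-TZVP and ωB97M-V/def2-TZVP this step's barrier moves by -1.6 kcal/mol: from 26.7 kcal/mol to 25.1 kcal/mol. In its class, 127 steps computed alike, the same change comes to -1.0 kcal/mol in the median and to between -1.6 kcal/mol and -0.3 kcal/mol in eight of ten: this step lies at the lower edge of that span. A next step of this class computed alike: its barrier at M06-2X/def2-TZVP plus the class's median, give or take 0.7 kcal/mol, is what to expect at ωB97M-V/def2-TZVP: it held in eight of ten or more of these steps. For this step the sum is 25.7 kcal/mol and the barrier at ωB97M-V/def2-TZVP 25.1 kcal/mol: 0.6 kcal/mol apart, within the allowance; without the median added the miss is 1.6 kcal/mol; this step is itself among the 127 steps counted.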